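The forecaster thought that the two-nitrogen bridge would be the part of this bicycle to watch. The step as drawn runs `CO[C@@H]1[C@@H](C=O)[C@H:6]2[CH:8]=[N:3][C@:5]1(C)[N:2]=[N:7]2>>CO[C@@H]1[C@@H](C=O)[CH:6]=[CH:8][N:3]=[C:5]1C.[N:7]#[N:2]`. As drawn, from left to right, this step is a retro-Diels-Alder loss of dinitrogen from the bicyclic adduct of an azine and an alkene.

Read the reactant atom by atom. Its six-membered ring holds five carbons and one nitrogen, N3. C5 carries a methyl group and is bonded to N3. C6 carries one hydrogen and is bonded to C8, and C8 is joined to N3 by a double bond. The methoxy-bearing carbon is joined to C5, and the aldehyde-bearing carbon is joined to C6. N2 and N7 are joined by a double bond and span the ring from C5 to C6. Two bonds break, C5-N2 and N7-C6. N2 and N7 leave as `N#N`, and what remains is `CO[C@H]1[C:5](C)=[N:3][CH:8]=[CH:6][C@@H]1C=O`. In that ring C6-C8 and C5-N3 are drawn double and C8-N3 is drawn single. The new carbon-carbon double bond lies between C6 and C8, and N3 keeps a double bond but changes its partner from C8 to C5.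

The forecaster reasoned that the two ends of the bridge were unlike. It judged that quaternary C5 would better carry developing radical or cationic character. The forecaster expected C5-N2 to be the longer of the two bonds at the transition state, and it expected N7-C6 to stay shorter. The forecaster thought the ring itself would stay close to the reactant at that point. It still judged that the saddle point would be central. For the height of the climb the forecaster reasoned from other bicyclic frameworks that lose such a bridge, and it thought the gain of conjugation here would lower the barrier somewhat.

Now the optimised structures. The reactant has a C5-N2 distance of 1.52 Å at the reactant end of the path and an N7-C6 distance of 1.52 Å. The saddle point between the two ends carries a single imaginary frequency of 485i cm-1. Of the stretching of the two breaking bonds in the imaginary mode, N7-C6 makes up 56%. At the C5 end of the bridge the structure has a C5-N2 distance of 1.78 Å at the transition state. The forecast of 2.10 Å for C5-N2 is 0.32 Å longer than the calculated value. At the C6 end it has an N7-C6 distance of 1.83 Å. The forecast of 2.00 Å for N7-C6 is 0.17 Å longer than the calculated value. N7-C6 at the transition state, 1.83 Å, is longer than C5-N2, 1.78 Å.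

Distances are one way to read this structure, and electron counts are another. The bond orders are of Wiberg's kind, in the IAO basis and the charges are IAO charges, at B3LYP-D3(BJ)/def2-SVP. The two bonds that break stand with C5-N2 with a bond order of 0.59 at the transition state and N7-C6 with a bond order of 0.58. Around the ring the calculation has C5-N3 with a bond order of 1.22, C6-C8 with a bond order of 1.23 and C8-N3 with a bond order of 1.61. Between the two nitrogens on their way out the structure has N2-N7 with a bond order of 2.32.

The atoms at the ends of the breaking bonds can be followed by charge as well. The computed values are 0.18 e on C5 at the reactant end of the path and 0.19 e on C5 at the transition state. The carbon at the other end has -0.08 e on C6 at the reactant end of the path and -0.12 e on C6 at the transition state. The bridge has -0.10 e on N2 at the reactant end of the path and -0.06 e on N2 at the transition state, with -0.10 e on N7 at the reactant end of the path and -0.06 e on N7 at the transition state on its partner.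

How far along is the saddle point, then? C5-N2 has covered 35% of the way to its product bond order, and N7-C6 has covered 38% of the way to its product bond order. On average the two breaking bonds stand at 36% of their change in bond order. N7-C6 and C5-N2 are about equally far along at the transition state. The blind forecast that the transition state would be central does not hold: the saddle point is early. Along the path the bonds change in one stage.

That leaves the energy of the step. Unless something else is named, an energy here is a free energy (low modes after Grimme, 1 M) at ωB97M-V/def2-TZVP on geometries from B3LYP-D3(BJ)/def2-SVP in the gas phase and a barrier is counted from the minimum at the reactant end of the path. For the whole step the calculation gives a -42.4 kcal/mol reaction energy at ωB97M-V/def2-TZVP//B3LYP-D3(BJ)/def2-SVP in the gas phase, in free energy (low modes after Grimme, 1 M), between the minima at the two ends of the path. The climb to the saddle point comes out as a barrier of 7.2 kcal/mol at ωB97M-V/def2-TZVP//B3LYP-D3(BJ)/def2-SVP in the gas phase, in free energy (low modes after Grimme, 1 M), above the minimum at the reactant end of the path. The blind forecast of 28.0 kcal/mol for the barrier in free energy (low modes after Grimme, 1 M) above the minimum at the reactant end of the path at ωB97M-V/def2-TZVP//B3LYP-D3(BJ)/def2-SVP in the gas phase lies 20.8 kcal/mol over the calculated value.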